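In the step `COc1cccc(/[N:5]=[CH:8]/[N-:6][N+:2]#[C:9]C)c1>>COc1cccc(-[n:5]2[c:9](C)[n:2][n:6][cH:8]2)c1`, the left-hand structure carries a phenyl ring with a methoxy group on N5 and a methyl group on C9, while C8, between N5 and N6, bears one hydrogen. The formal charges sit next to each other, negative on N6 and positive on N2, and N2 is triply bonded to C9. Both ends of the chain N5, C8, N6, N2, C9 have a substituent: the aryl group on one end, the methyl group on the other. The right-hand structure keeps both groups, now on neighbouring ring atoms, and has lost both formal charges. It contains a five-membered ring of three nitrogens and two carbons. The bond that forms is C9-N5. Along the drawn chain, C8-N5 drops to a single bond, N6-C8 rises to a double bond and N2-C9 drops from a triple to a double bond.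

As drawn, from left to right, this step is a ring closure of an N-imidoyl nitrile imine to a 4H-1,2,4-triazole.

Three questions stand open once the structures are read. How high is the saddle point between these two minima? How far does that height depend on the level of theory applied to one fixed set of geometries, and on the continuum medium placed around them? And where does the step end in energy relative to its start?

A barrier needs a stated convention before it means anything. Unless something else is named, an energy here is an electronic energy at ωB97M-V/def2-TZVP on geometries from B3LYP-D3(BJ)/def2-SVP in the gas phase and a barrier is counted from the reactant at its lowest located minimum. On that convention, the step has a 4.6 kcal/mol barrier at ωB97M-V/def2-TZVP//B3LYP-D3(BJ)/def2-SVP in the gas phase, in electronic energy, above the reactant at its lowest located minimum.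

That figure belongs to one saddle point, and the same saddle point can carry other figures while its structure stays as it is. Holding the geometries fixed and changing only the level used for the energy is the first way to see this. One set of structures, the saddle point and the minima on both sides as optimised at B3LYP-D3(BJ)/def2-SVP, gives a barrier in electronic energy above the reactant at its lowest located minimum in the gas phase of 6.0 kcal/mol at B3LYP-D3(BJ)/def2-SVP, 6.2 kcal/mol at B3LYP/6-31G(d), 6.2 kcal/mol at M06-2X/6-311+G(d,p), 6.8 kcal/mol at M06-2X/def2-TZVP and 4.6 kcal/mol at ωB97M-V/def2-TZVP.

Each of those values can also be set beside the barrier at the level that supplied the geometries, one pair at a time. For the first pair, from B3LYP-D3(BJ)/def2-SVP to B3LYP/6-31G(d)//B3LYP-D3(BJ)/def2-SVP the barrier, counted from the reactant at its lowest located minimum, moves by 0.2 kcal/mol: the two values count as about the same; both barriers are in electronic energy in the gas phase. In the next pair, from B3LYP-D3(BJ)/def2-SVP to M06-2X/6-311+G(d,p)//B3LYP-D3(BJ)/def2-SVP the barrier, counted from the reactant at its lowest located minimum, moves by 0.2 kcal/mol: the two values count as about the same; both barriers are in electronic energy in the gas phase. The last pair completes the comparison: from B3LYP-D3(BJ)/def2-SVP to M06-2X/def2-TZVP//B3LYP-D3(BJ)/def2-SVP the barrier, counted from the reactant at its lowest located minimum, moves by 0.8 kcal/mol: the two values count as about the same; both barriers are in electronic energy in the gas phase.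

Continuum treatments of the surroundings come last, each taken singly. At B3LYP-D3(BJ)/def2-SVP, in electronic energy, the SMD (solvation model based on density) continuum model of acetonitrile in place of the gas phase raises the barrier, counted from the reactant at its lowest located minimum, by 1.1 kcal/mol. Next, at B3LYP-D3(BJ)/def2-SVP, in electronic energy, a conductor-like polarizable continuum model of toluene in place of the gas phase moves the barrier, counted from the reactant at its lowest located minimum, by 0.5 kcal/mol: the two values count as about the same. The remaining treatment is this: at B3LYP-D3(BJ)/def2-SVP, in electronic energy, the SMD (solvation model based on density) continuum model of toluene in place of the gas phase moves the barrier, counted from the reactant at its lowest located minimum, by 0.7 kcal/mol: the two values count as about the same.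

Now to the end of the path. The step ends with a reaction energy of -50.0 kcal/mol at B3LYP-D3(BJ)/def2-SVP in the gas phase, in electronic energy, between the minima at the two ends of the path. The same pair of minima gives a reaction energy of -57.6 kcal/mol at ωB97M-V/def2-TZVP//B3LYP-D3(BJ)/def2-SVP in the gas phase, in electronic energy, between the minima at the two ends of the path.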